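`C[C:7](=[CH2:5])[C:3](F)=[CH2:8].CC(=O)OC[CH:2]=[O:6]`

In the diene `[CH2:5]=[C:7](C)[C:3](=[CH2:8])F` a methyl group sits on C7 and a fluorine on C3, while C5 and C8 are unsubstituted methylene ends. The partner is an aldehyde, and the one change between the two reactions stands on its carbon C2: the acetoxymethyl group in `CC(=O)OC[CH:2]=[O:6]`, the 1,3-dioxolan-2-yl group in `[O:6]=[CH:2]C1OCCO1`. The acetoxymethyl group joins C2 through a methylene carbon that carries the ester oxygen, and the 1,3-dioxolan-2-yl group joins C2 through a ring carbon that carries two oxygens. For the acetoxymethyl member the step is drawn as `C[C:7](=[CH2:5])[C:3](F)=[CH2:8].CC(=O)OC[CH:2]=[O:6]>>CC(=O)OC[C@@H:2]1[CH2:5][C:7](C)=[C:3](F)[CH2:8][O:6]1`. C5-C2 and C8-O6 form, C2-O6, C5-C7 and C3-C8 drop to single bonds, and C7-C3 rises to a double bond, so a six-membered ring closes that contains O6. The varied group therefore stands directly on an atom that gains a new bond.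

The forecaster reasoned that the two oxygens of the 1,3-dioxolan-2-yl group should pull strongly on C2 through a single bond. The forecaster expected a weaker pull from the lone ester oxygen of the acetoxymethyl group, set one methylene away. The forecaster also expected a moderate penalty from the branched carbon on C2 in the endo arrangement. The forecaster concluded that the activation should outweigh this penalty and give the 1,3-dioxolan-2-yl member the lower barrier by a small margin.

What follows is electronic energy at ωB97M-V/def2-TZVP on geometries from B3LYP-D3(BJ)/def2-SVP in the gas phase, with each barrier counted from the separated molecules, wherever nothing else is named. The blind forecast that the 1,3-dioxolan-2-yl member would have the lower barrier holds: the barrier in electronic energy above the separated molecules at ωB97M-V/def2-TZVP//B3LYP-D3(BJ)/def2-SVP in the gas phase for the 1,3-dioxolan-2-yl member, 20.6 kcal/mol, is lower than that for the acetoxymethyl member, 26.9 kcal/mol. On the size of the gap, the blind forecast of 1.5 kcal/mol for the gap by which the 1,3-dioxolan-2-yl member would lie below the other, both barriers taken in electronic energy above the separated molecules at ωB97M-V/def2-TZVP//B3LYP-D3(BJ)/def2-SVP in the gas phase, came out 4.8 kcal/mol too small. Across the pair, the calculation finds that the barrier in electronic energy above the separated molecules at ωB97M-V/def2-TZVP//B3LYP-D3(BJ)/def2-SVP in the gas phase of the 1,3-dioxolan-2-yl member lies 6.3 kcal/mol below that of the acetoxymethyl member.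

Next come the two transition states. Charges are IAO charges and bond orders are Wiberg bond orders in the IAO basis, at B3LYP-D3(BJ)/def2-SVP. The varied group stands on C2. The bond to ask about next is C5-C2, with C8-O6 beside it. C5-C2 is further along than C8-O6 at the transition state of the acetoxymethyl member, and at the transition state of the 1,3-dioxolan-2-yl member, C8-O6 is less advanced than C5-C2. How evenly the two forming bonds change is given by the synchronicity: the synchronicity at the transition state of the 1,3-dioxolan-2-yl member, 0.71, is smaller than that at the transition state of the acetoxymethyl member, 0.80. The two members are about the same in the mean share of their change in bond order that the two forming bonds have made, the charge on C5, the charge on C8 and the charge on C2, all at the transition state. At the oxygen end of C8-O6, the charge on O6 at the transition state of the 1,3-dioxolan-2-yl member, -0.49 e, is more negative than that at the transition state of the acetoxymethyl member, -0.46 e. Along the path, the transition state is central in both members.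

At the end of the step, the reaction energy in electronic energy between the separate, relaxed molecules of the two sides at ωB97M-V/def2-TZVP//B3LYP-D3(BJ)/def2-SVP in the gas phase for the 1,3-dioxolan-2-yl member, -31.6 kcal/mol, is lower than that for the acetoxymethyl member, -27.2 kcal/mol. One further pair of barriers closes the comparison: the barrier in electronic energy above the separated molecules at B3LYP-D3(BJ)/def2-SVP in the gas phase for the acetoxymethyl member, 19.7 kcal/mol, is higher than that for the 1,3-dioxolan-2-yl member, 13.3 kcal/mol.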